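Problem. An amino amide closes to a four-membered ring ketone and gives off ammonia: `NC(C[CH2:3]N)[C:9](=O)[NH2:8]>>NC1C[CH:3](N)[C:9]1=O.[NH3:8]`. How high is the barrier above the reactant, and where between the two sides does the transition state stand?

Bond orders (Wiberg, IAO basis) and IAO charges are ours, at B3LYP-D3(BJ)/def2-SVP on the geometries of the RGD1 data set. The saddle point and the energies are that set's own: electronic energies at B3LYP-D3/TZVP in the gas phase, each side as the set optimised it, each molecule on its own. The set assigned the saddle point to this reaction with a trained classifier, and it reports no path followed from it at a DFT level.

Solution. What has to be known at the outset is which bonds change. In the reactant C3 bears an amino group and H3, and C9 is the carbonyl carbon that bears N8. In the products C3 is bonded to C9 inside a ring of four carbon atoms, and the former H3 sits on N8 in ammonia. Two bonds form, C3-C9 and N8-H3. Two bonds break, C3-H3 and C9-N8. The four reacting atoms make a ring of four at the saddle point.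

What would one guess from the structures alone? The forecaster reasoned that no base takes up the hydrogen and no acid helps the nitrogen to leave. It reasoned that the hydrogen shift from a saturated carbon should be costly, and that ring closure and the loss of the amide's stabilisation would add to the cost. It expected the hydrogen to sit somewhat closer to its new partner than to its old one.

How high is the climb? The calculation gives a 93.3 kcal/mol barrier above the reactant. On the barrier: the blind forecast of 72.0 kcal/mol for the barrier lies 21.3 kcal/mol under the calculated value. What do the products cost? The calculation gives a 40.3 kcal/mol reaction energy. For the way back it gives a 53.1 kcal/mol reverse barrier above the separate products.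

Where is the hydrogen? The saddle point shows lengths of 2.08 Å for C3-C9 and 1.20 Å for N8-H3 and 1.65 Å for C3-H3 and 1.62 Å for C9-N8 at the transition state. On the forming bond to nitrogen: the forecast of 1.32 Å for N8-H3 is 0.12 Å longer than the calculated value and counts as a hit. On the breaking bond to carbon: the forecast of 1.45 Å for C3-H3 is 0.20 Å shorter than the calculated value.

How far has each bond changed? For the hydrogen's two bonds: C3-H3 has made 75% of its change in bond order, and N8-H3 has made 55% of its change in bond order. For the two bonds at the carbonyl carbon: C3-C9 has made 39% of its change in bond order, and C9-N8 has made 41% of its change in bond order. Over all four: on average the four forming and breaking bonds stand at 53% of their change in bond order.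

Answer: a barrier of 93.3 kcal/mol above the reactant at B3LYP-D3/TZVP; a central transition state.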